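`C[N+:1](C)([O-:4])[CH2:5]/[CH:2]=[CH:8]/c1ccccc1`

What stays the same in both reactions is the reacting frame: a positively charged nitrogen N1 that bears two methyl groups and the negatively charged oxygen O4, joined through the methylene C5 to the double bond between C2 and C8. The phenyl member, as drawn, is `C[N+:1](C)([O-:4])[CH2:5]/[CH:2]=[CH:8]/c1ccccc1>>C[N:1](C)[O:4][C@H:8](c1ccccc1)[CH:2]=[CH2:5]`. O4 stays on N1 while C8-O4 forms and C5-N1 breaks; C8-C2 drops to a single bond and C2-C5 rises to a double bond.

The one change is the group on C8: phenyl in `C[N+:1](C)([O-:4])[CH2:5]/[CH:2]=[CH:8]/c1ccccc1`, cyclopropyl in `C[N+:1](C)([O-:4])[CH2:5]/[CH:2]=[CH:8]/C1CC1`. That group sits on an atom that gains a bond, and C5-N1 lies at the other end of the three-carbon chain. Two things have to be known. Does the change reach the barrier at all? And if it does, where does it show at the transition state: at C8-O4, at C5-N1, or at both?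

Energies need a stated convention before they mean anything: the level is ωB97M-V/def2-TZVP//B3LYP-D3(BJ)/def2-SVP in the gas phase, the energies are given in electronic energy and a barrier is counted from the reactant at its lowest located minimum, unless something else is named. From the cyclopropyl member to the phenyl member the barrier in electronic energy above the reactant at its lowest located minimum at ωB97M-V/def2-TZVP//B3LYP-D3(BJ)/def2-SVP in the gas phase goes up by 2.4 kcal/mol, from 20.1 kcal/mol to 22.5 kcal/mol.

A barrier alone leaves the transition states unseen, and any talk of bonds and charges needs its definition too: bond orders are Wiberg bond orders in the IAO basis and charges are IAO charges, at B3LYP-D3(BJ)/def2-SVP. The group stands on C8. The bond to ask about next is C8-O4, set against C5-N1. At the transition state of the phenyl member, C8-O4 is less advanced than C5-N1, and at the transition state of the cyclopropyl member, C8-O4 is less advanced than C5-N1. Do the two members part company on those shares, or at the far end of the chain? The two members are about the same in the share of its change in bond order that C8-O4 has made, the share of its change in bond order that C5-N1 has made, the charge on C5 and the charge on N1, all at the transition state. Where on the path does each saddle point stand? The transition state is central in both members.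

The two atoms of the new bond still have to be checked. The charge on C8 at the transition state of the phenyl member, -0.05 e, is more negative than that at the transition state of the cyclopropyl member, -0.02 e, and the charge on O4 at the transition state of the phenyl member, -0.46 e, is more positive than that at the transition state of the cyclopropyl member, -0.49 e.

Where does each step end? The reaction energy in electronic energy between the reactant and the product, each at its lowest located minimum at ωB97M-V/def2-TZVP//B3LYP-D3(BJ)/def2-SVP in the gas phase for the phenyl member, -10.2 kcal/mol, is higher than that for the cyclopropyl member, -12.3 kcal/mol.

One more question remains: what do the barriers look like at the level used for the geometries? The barrier in electronic energy above the reactant at its lowest located minimum at B3LYP-D3(BJ)/def2-SVP in the gas phase for the cyclopropyl member, 9.9 kcal/mol, and that for the phenyl member, 10.7 kcal/mol, are about the same.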